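In the bicyclic ketone `FC(F)(F)[C:4]1=[C:3](c2ccc(Cl)cc2)[C@H:8]2CC[C@@H:2]1[C:9]2=[O:5]`, a trifluoromethyl group sits on C4 and a para-chlorophenyl group on C3, the two carbons of the ring double bond. C4 is bonded to C2 and C3 to C8; C2 and C8 each bear one hydrogen and are each bonded to the carbonyl carbon C9. The step is drawn as `FC(F)(F)[C:4]1=[C:3](c2ccc(Cl)cc2)[C@H:8]2CC[C@@H:2]1[C:9]2=[O:5]>>[O+:5]#[C-:9].FC(F)(F)[C:4]1=[CH:2]CC[CH:8]=[C:3]1c1ccc(Cl)cc1`. As drawn, from left to right, this step is a cheletropic loss of carbon monoxide from a cyclic ketone to a diene.

The frame of the ketone is a six-membered carbon ring with a carbonyl bridge across it, and that bridge divides the frame into two five-membered rings. Besides the bridge and the alkene unit, two methylene groups link the bridgehead carbons C2 and C8.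

Two molecules stand on the product side. One is carbon monoxide, `[O+:5]#[C-:9]`, with a formal negative charge on C9 and a formal positive charge on O5. The other is the diene `FC(F)(F)[C:4]1=[CH:2]CC[CH:8]=[C:3]1c1ccc(Cl)cc1`, a single six-membered ring. Two bonds break, C8-C9 and C2-C9, and the product side holds no bond between atoms that are apart in the ketone. C8-C3 rises to a double bond. C4-C2 also rises to a double bond, and C3-C4 drops to a single bond. C9-O5 is drawn double in the ketone and triple in carbon monoxide. C3 and C4 are the inner carbons of the diene and keep their substituents; C2 and C8 are its outer ends, each with one hydrogen and one methylene neighbour.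

Electronic energies in the gas phase are used throughout; reaction energies are differences between the separate, relaxed molecules of the two sides; only the level of the energy changes: the geometries are those of B3LYP-D3(BJ)/def2-SVP. From B3LYP/def2-SVP to B3LYP-D3(BJ)/def2-SVP this step's reaction energy goes from 8.5 kcal/mol to 12.7 kcal/mol: a shift of +4.2 kcal/mol. In this class, with 454 steps counted, the median shift is +3.7 kcal/mol and eight of ten fall between +2.7 kcal/mol and +4.2 kcal/mol; this step is among those counted and lies at the upper end of that span. For a further step in this class, its reaction energy at B3LYP/def2-SVP plus 3.7 kcal/mol stands for the one at B3LYP-D3(BJ)/def2-SVP, with a margin of 1.0 kcal/mol, that span's farthest reach from its median; what the margin covers is the shift's spread among the counted steps, not the error of either level. Applied to this step, the rule turns 8.5 kcal/mol into 12.2 kcal/mol (plus 3.7 kcal/mol), against 12.7 kcal/mol at B3LYP-D3(BJ)/def2-SVP; 0.5 kcal/mol apart, inside the margin. With the geometries unchanged, a better level, ωB97M-V/def2-TZVP, gives this step a reaction energy of +8.2 kcal/mol.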